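What does the step `CCOC(=O)[C:2]#[N+:7][O-:5].CO[C:9]#[CH:4]>>CCOC(=O)[c:2]1[n:7][o:5][cH:4][c:9]1OC` make and break, bond by bond, and what stands at its reacting atoms?

As drawn, from left to right, this step is a 1,3-dipolar cycloaddition of a nitrile oxide to an alkyne.

Two bonds form: C2-C9 and O5-C4. No bond is gone outright as drawn. C2-N7 is a triple bond on the left and a double bond on the right, and C9-C4 is likewise a triple bond on the left and a double bond on the right.

The left side holds two molecules. One is the nitrile oxide `CCOC(=O)[C:2]#[N+:7][O-:5]`, in which O5, N7 and C2 form a chain, with a formal positive charge on N7 and a formal negative charge on O5; C2 bears the ethyl ester group through its carbonyl carbon. The other is methoxyacetylene `[CH:4]#[C:9]OC`, a terminal alkyne: C4 bears the hydrogen, and C9 bears the methoxy group through its oxygen. The right side holds one molecule, the isoxazole `CCOC(=O)[c:2]1[n:7][o:5][cH:4][c:9]1OC`, a five-membered ring of C2, N7, O5, C4 and C9 with no formal charges. The ester-bearing C2 and the methoxy-bearing C9 are neighbours in this ring, and the hydrogen-bearing C4 is the neighbour of O5.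

The comparison is of electronic energies in the gas phase; one set of geometries, optimised at B3LYP-D3(BJ)/def2-SVP, serves both levels; each reaction energy is taken between the separate, relaxed molecules of the two sides. At B3LYP-D3(BJ)/def2-SVP this step's reaction energy is -84.7 kcal/mol; at B3LYP-D3(BJ)/def2-TZVP it is -78.8 kcal/mol: a shift of +5.9 kcal/mol. Among the 231 steps counted for this class, shifts run from +5.4 kcal/mol to +7.7 kcal/mol in eight cases of ten, with a median of +6.5 kcal/mol; this step, one of those counted, lies inside that span. As to a further step of the class, the estimate of the reaction energy at B3LYP-D3(BJ)/def2-TZVP is the value at B3LYP-D3(BJ)/def2-SVP plus 6.5 kcal/mol, with a margin of 1.2 kcal/mol, as far as that span reaches from the median; the margin is on the shift between the two levels alone, not on how accurate either level is. Applied to this step, the rule turns -84.7 kcal/mol into -78.2 kcal/mol (plus 6.5 kcal/mol); the value computed at B3LYP-D3(BJ)/def2-TZVP is -78.8 kcal/mol; the two values lie 0.6 kcal/mol apart, inside the margin.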